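How do the bonds change in `Clc1ccccc1-c1ccc[n:6]c1.C[C:8](=[O:2])[O:9][OH:7]>>Clc1ccccc1-c1ccc[n+:6]([O-:7])c1.C[C:8]([OH:2])=[O:9]`, and what does the calculation give for the barrier of this step?

The bonds to make are N6-O7 and H7-O2, and the bonds to break are O7-H7 and O7-O9. As drawn, from left to right, this step is an oxidation of a pyridine at nitrogen to its N-oxide by a peracid. The first reactant joins two six-membered rings by a single bond: a pyridine and a benzene ring that carries chlorine. The chlorine stands on the benzene carbon next to the one bearing that link. N6 is the pyridine nitrogen, with no hydrogen and no charge as drawn. Each of its two ring neighbours is a carbon bearing hydrogen, and the benzene ring is attached at a carbon once removed from N6. The second reactant is peracetic acid. C8 bears a methyl group, a double bond to O2 and a single bond to O9; O9 is bound to O7, and O7 carries H7. O7 passes from O9 to N6, and H7 passes from O7 to O2. On the product side N6 carries a formal positive charge and O7, bound to N6 alone, a formal negative charge. The second product is acetic acid: C8-O2 drops to a single bond, O2 holds the former H7, and O9-C8 rises to a double bond.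

As its zero a barrier has the separated molecules; a solvent model enters by single points alone, on the geometries optimised in the gas phase; the barriers told here are electronic energies, all at B3LYP-D3(BJ)/def2-SVP. This step's barrier is 12.2 kcal/mol in the gas phase and 7.8 kcal/mol in a conductor-like polarizable continuum model of acetonitrile: a change of -4.4 kcal/mol. Looking at all 56 counted steps of this class, the median of the shifts is -4.6 kcal/mol, and -5.3 kcal/mol to -3.6 kcal/mol is the span of eight in ten; this step, itself counted, lies within that span. For a further step that belongs to this class, its barrier in the gas phase less 4.6 kcal/mol stands for the one in the conductor-like model of acetonitrile; the margin that goes with the estimate is 1.0 kcal/mol (so far does the span reach from its median); the margin speaks of the shift alone and leaves open whether the continuum model is right. Carried out on this step, the rule gives 12.2 kcal/mol less 4.6 kcal/mol, that is 7.6 kcal/mol; the calculation in the conductor-like model of acetonitrile gives 7.8 kcal/mol, and that leaves 0.2 kcal/mol, inside the margin; the barrier in the gas phase, left as it is, lies 4.4 kcal/mol from the value computed in the conductor-like model of acetonitrile.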